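`C/[C:8](O)=[C:9](/N)[CH2:2][CH:6]=O`

Two bonds have to be made, C2-C8 and C9-C6, and one has to be given up, C2-C6. The reactant `C/[C:8](O)=[C:9](/N)[CH2:2][CH:6]=O` carries a double bond between C8 and C9; C8 bears a methyl and a hydroxyl group, C9 bears the amino group and the methylene carbon C2, and C2 in turn holds the aldehyde carbon C6. In the product `C[C:8]1(O)[C:9](N)([CH:6]=O)[CH2:2]1` the aldehyde group stands on C9, and C2 is joined to both C8 and C9, so a three-membered carbon ring has closed. C8-C9 drops to a single bond. The whole change reads `C/[C:8](O)=[C:9](/N)[CH2:2][CH:6]=O>>C[C:8]1(O)[C:9](N)([CH:6]=O)[CH2:2]1`. At the saddle point the reacting atoms C2, C6, C8 and C9 form a ring of four atoms.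

The saddle point and the minima on both sides of it were optimised at B3LYP-D3(BJ)/def2-SVP in the gas phase; each further level is a single point on those structures. How high is the barrier for moving the aldehyde group and closing the ring in the same step? How does the number differ among these levels for this saddle point? What does the dispersion term contribute?

The convention comes before any energy: barriers are counted from the minimum at the reactant end of the path; unless something else is named they are given in electronic energy, in the gas phase, at B3LYP-D3(BJ)/def2-SVP. For the climb to the saddle point, keeping the structures of the saddle point and of the minima on both sides as B3LYP-D3(BJ)/def2-SVP gave them, the barrier in electronic energy above the minimum at the reactant end of the path in the gas phase is 68.8 kcal/mol at B3LYP-D3(BJ)/def2-SVP, 69.1 kcal/mol at B3LYP/def2-SVP, 64.3 kcal/mol at M06-2X/def2-TZVP and 65.5 kcal/mol at ωB97M-V/def2-TZVP.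

The reaction energies are taken in the same order of levels. At the geometry's own level the calculation finds a reaction energy in electronic energy between the minima at the two ends of the path at B3LYP-D3(BJ)/def2-SVP in the gas phase that comes to 9.1 kcal/mol. Leaving out the dispersion term yields a reaction energy in electronic energy between the minima at the two ends of the path at B3LYP/def2-SVP//B3LYP-D3(BJ)/def2-SVP in the gas phase that comes to 9.4 kcal/mol. The next single points return a reaction energy in electronic energy between the minima at the two ends of the path at M06-2X/def2-TZVP//B3LYP-D3(BJ)/def2-SVP in the gas phase that comes to 6.6 kcal/mol. The remaining level has a reaction energy in electronic energy between the minima at the two ends of the path at ωB97M-V/def2-TZVP//B3LYP-D3(BJ)/def2-SVP in the gas phase that comes to 7.6 kcal/mol.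

Now the shifts of the barrier against the geometry's own level. As for dispersion, at B3LYP-D3(BJ)/def2-SVP, in electronic energy, the D3(BJ) dispersion term moves the barrier, counted from the minimum at the reactant end of the path, by 0.3 kcal/mol, which counts as about the same. Going from B3LYP-D3(BJ)/def2-SVP to M06-2X/def2-TZVP//B3LYP-D3(BJ)/def2-SVP, in electronic energy in the gas phase, lowers the barrier, counted from the minimum at the reactant end of the path, by 4.5 kcal/mol. Going from B3LYP-D3(BJ)/def2-SVP to ωB97M-V/def2-TZVP//B3LYP-D3(BJ)/def2-SVP, in electronic energy in the gas phase, lowers the barrier, counted from the minimum at the reactant end of the path, by 3.3 kcal/mol.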